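`O=S(=O)(c1ccccc1)[CH:6]=[N+:1]=[N-:7].N#CC[C:4]#[CH:2]>>N#CC[C:4]1=[CH:2][C@@H:6](S(=O)(=O)c2ccccc2)[N:1]=[N:7]1`

`O=S(=O)(c1ccccc1)[CH:6]=[N+:1]=[N-:7].FC(F)[C:4]#[CH:2]>>O=S(=O)(c1ccccc1)[C@H:6]1[N:1]=[N:7][C:4](C(F)F)=[CH:2]1`

Each of the two reactions drawn here, read from left to right, is a 1,3-dipolar cycloaddition of a diazo compound to an alkyne.

The cyanomethyl member and the difluoromethyl member start from one diazo compound. Its carbon, C6, carries a hydrogen and a phenylsulfonyl group, and the diazo chain runs from C6 through N1 to the end nitrogen N7, with a formal plus charge on N1 and a formal minus charge on N7. The partner in each case is a terminal alkyne: C2 at the open end carries a hydrogen, and C4 at the other end carries the substituent. The bond making is identical in both members. Two bonds form, C6-C2 and N7-C4, and no bond breaks: nothing leaves, and every atom of the two starting molecules ends up in the product. C6-N1 drops to a single bond. C2-C4, a triple bond in the alkyne, is drawn as a double bond in the product. The one group that is changed is the substituent on C4. In the cyanomethyl member it is a methylene carbon bearing a cyano group; in the difluoromethyl member it is a single carbon bearing two fluorines and a hydrogen. In each member the group sits directly on a reacting atom, C4, which takes on the new bond to N7. The products are five-membered rings of three carbons and two nitrogens, neutral as drawn, with double bonds between N1 and N7 and between C2 and C4. C6 is now a ring carbon holding its hydrogen and the phenylsulfonyl group.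

The two barriers have one kind of zero: the separated molecules; a gap is called only where it is larger than 1.0 kcal/mol; the geometries come from B3LYP-D3(BJ)/def2-SVP for both levels; electronic energy and the gas phase hold for every barrier here.

The cyanomethyl member's barrier stands at 19.9 kcal/mol and the difluoromethyl member's at 17.9 kcal/mol at B3LYP/def2-SVP: the difluoromethyl member has the lower one, by 2.0 kcal/mol.

At B3LYP-D3(BJ)/def2-SVP the calculation gives 8.6 kcal/mol for the cyanomethyl member and 7.9 kcal/mol for the difluoromethyl member, a gap of 0.7 kcal/mol: too close to call.

With the change of level the cyanomethyl member's barrier moves by -11.3 kcal/mol and the difluoromethyl member's by -10.0 kcal/mol: the gap (the difluoromethyl member's barrier less the cyanomethyl member's) goes from -2.0 kcal/mol to -0.7 kcal/mol and so moves by 1.3 kcal/mol.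

Over 327 counted pairs, made of 313 reactions of this class, a single barrier moves by a median of 6.9 kcal/mol, the gap of a pair by a median of 0.7 kcal/mol, signs left aside; eight of ten gaps keep within 1.8 kcal/mol; where the gap is called at B3LYP/def2-SVP, in 238 pairs, the order holds at B3LYP-D3(BJ)/def2-SVP in 184, turns in 11 and is too close to call in 43; this pair is one of those counted.

With a further pair of the class in view, the gap at B3LYP-D3(BJ)/def2-SVP is usually found within 1.8 kcal/mol of the gap at B3LYP/def2-SVP; the barriers themselves move at least twice as far: 6.9 kcal/mol in the median against 0.7 kcal/mol; what is counted is how the change of level carries through a pair, not the error of either level.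

The gap of this pair moves by 1.3 kcal/mol, which lies within the 1.8 kcal/mol of eight in ten; and the order that is called at B3LYP/def2-SVP cannot be called at B3LYP-D3(BJ)/def2-SVP.

How often such an estimate holds was counted on some computed cases of the class; for further cases it may hold less often.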